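`C[N:3]([C:6](C1OCCO1)=[O:5])[Si:7](C)(C)C>>C/[N:3]=[C:6](\C1OCCO1)[O:5][Si:7](C)(C)C`

`C[N:3]([C:6](c1cccnc1)=[O:5])[Si:7](C)(C)C>>C/[N:3]=[C:6](\c1cccnc1)[O:5][Si:7](C)(C)C`

Taken from left to right as drawn, each of the two reactions is a 1,3-shift of a silyl group from nitrogen to oxygen.

The 1,3-dioxolan-2-yl member and the 3-pyridyl member share the same reacting core: N3, C6, O5 and Si7, with a methyl group on N3 and three methyl groups on Si7. Each has one molecule on the left-hand side, an amide whose nitrogen N3 carries the silicon Si7 and whose carbon C6 carries O5 as the carbonyl oxygen. Each has one molecule on the right-hand side, built from the same atoms and no longer an amide. In both members Si7-O5 is the new bond and Si7-N3 is lost. N3-C6 rises to a double bond, and C6-O5 drops to a single bond.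

The one group that is changed stands on C6, on both sides of the reaction. In the 1,3-dioxolan-2-yl member it is a five-membered ring with two oxygens, joined to C6 through the ring carbon between those oxygens. In the 3-pyridyl member it is a six-membered pyridine ring, joined to C6 through the carbon at position three from the ring nitrogen. C6 is itself an atom whose bonds change, and the group is not bonded to N3, O5 or Si7.

Right-hand side less left-hand side, taken between the reactant and the product, each at its lowest located minimum: that is either member's reaction energy; only the kind of energy changes; level and medium stay B3LYP-D3(BJ)/def2-SVP and the gas phase; reactants and products keep the structures optimised at B3LYP-D3(BJ)/def2-SVP, where their harmonic frequencies are computed as well; lower means more negative or less positive, and a lower member is named only where the two differ by more than 1.0 kcal/mol; in the zero-point-corrected energy each molecule's electronic energy is raised by the zero-point energy of its harmonic vibrations.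

The reaction energies in electronic energy are 4.5 kcal/mol (the 1,3-dioxolan-2-yl member) and 3.4 kcal/mol (the 3-pyridyl member), so that the 3-pyridyl member lies 1.1 kcal/mol lower.

In the zero-point-corrected energy the reaction energy of the 1,3-dioxolan-2-yl member is 3.8 kcal/mol and that of the 3-pyridyl member 2.9 kcal/mol; the two differ by 0.9 kcal/mol: too close to call.

The difference, the 3-pyridyl member's reaction energy less the 1,3-dioxolan-2-yl member's, is what a formal exchange would cost or give: the 3-pyridyl member's reaction forwards together with the 1,3-dioxolan-2-yl member's backwards.

The shifts from electronic energy to the zero-point-corrected energy are -0.7 kcal/mol (the 1,3-dioxolan-2-yl member) and -0.5 kcal/mol (the 3-pyridyl member); the difference was -1.1 kcal/mol and becomes -0.9 kcal/mol: a change of 0.2 kcal/mol.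

From 160 reactions of this class 216 pairs were formed and counted: a reaction energy shifts by 0.4 kcal/mol in the median, a difference by 0.2 kcal/mol (sizes only); eight in ten differences change by 0.3 kcal/mol at most; 95 pairs can be ranked in electronic energy, and in the zero-point-corrected energy the ranking is unchanged in 87, reversed in none and lost, as too close, in 8; this pair was itself counted for the class.

If a further pair from the class is to be judged, take the difference as it stands in electronic energy and use that value in the zero-point-corrected energy: eight pairs out of ten stay within 0.3 kcal/mol; of the 95 ranked pairs the ranking survives in 87; one reaction energy alone shifts by 0.4 kcal/mol in the median, at least double the 0.2 kcal/mol of a difference; the counts compare one setting with the other and give no verdict on the harmonic treatment.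

Held against that rule, this pair's difference changes by 0.2 kcal/mol, within the rule's 0.3 kcal/mol; in electronic energy the lower reaction energy belongs to the 3-pyridyl member; in the zero-point-corrected energy the call is too close.

How often such an estimate holds was counted on some computed cases of the class; for further cases it may hold less often.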